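Exam question: which bonds change, and between which labelled atoms, in `O=[c:3]1[o:7][c:9](-c2ccccc2)[n:8][n:5]1-c1ccoc1>>O=[C:3]=[O:7].c1ccc([C:9]#[N+:8][N-:5]c2ccoc2)cc1`?

As drawn, from left to right, this step is a loss of carbon dioxide from a 1,3,4-oxadiazol-2(3H)-one to a nitrile imine.

On the reactant `O=[c:3]1[o:7][c:9](-c2ccccc2)[n:8][n:5]1-c1ccoc1`, C9 carries the phenyl group. N5 carries a furan ring, joined through a furan carbon that has no bond to the furan oxygen. C3 has no carbon neighbour at all: it is bonded to the carbonyl oxygen, to O7 and to N5. O7 has two neighbours, C3 and C9, and N8 has two as well, C9 and N5, with no substituent on it.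

These atoms make up a single five-membered ring, which runs C3, O7, C9, N8, N5 and back to C3. The ring holds two carbons, two adjacent nitrogens and one oxygen, and O7 stands between the two carbons. As drawn, the ring has a double bond from C9 to N8 and a carbonyl group at C3.

Two ring bonds break, C9-O7 and N5-C3. This cuts the ring into two parts. One part is C3 with O7 and the carbonyl oxygen, and the other is the open chain of C9, N8 and N5.

The first part is carbon dioxide, `O=[C:3]=[O:7]`, in which C3-O7 rises to a double bond and C3 bears two doubly bonded oxygens.

The second part is the nitrile imine `[C:9](#[N+:8][N-:5]c1ccoc1)c1ccccc1`. Here C9-N8 rises to a triple bond, N8 bears a formal positive charge, and N5 bears a formal negative charge. The phenyl group stays on C9 and the furan ring stays on N5. N8-N5 is drawn as a single bond on both sides of the reaction.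

Both barriers count from the reactant at its lowest located minimum, at B3LYP-D3(BJ)/def2-SVP in the gas phase, with geometries and harmonic frequencies of that level; in this class one molecule passes through the saddle point. Vibrations keep half a quantum each even at absolute zero: the zero-point energy; its change on the way to the saddle point goes into the barrier. A correction of -3.2 kcal/mol leads from 53.2 kcal/mol in electronic energy to 50.0 kcal/mol with zero-point energy. Four in five of 83 counted reactions of the class show a correction from -3.6 kcal/mol to -3.0 kcal/mol, median -3.3 kcal/mol. Among these reactions a correction of -3.3 kcal/mol brought the electronic barrier to the one with zero-point energy, within a margin of 0.3 kcal/mol, in at least four cases in five. 53.2 kcal/mol less 3.3 kcal/mol leaves 49.9 kcal/mol; computed: 50.0 kcal/mol; the gap, 0.1 kcal/mol, lies inside the margin. On the same geometries the more reliable ωB97M-V/def2-TZVP gives this step an electronic barrier of 60.3 kcal/mol.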